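The bonds to be made and broken can be read off the labels in this reaction: `O=[C:5]1[CH2:6][C@@:2](C2CC2)(C(F)(F)F)[O:3]1>>O=[C:5]=[CH2:6].FC(F)(F)[C:2](C1CC1)=[O:3]`. Which bonds go? C6-C2 breaks and O3-C5 breaks. Which bonds form? None between new partners: this step joins no two atoms that were apart in the reactant, and one molecule comes apart into two.

Now take the reactant atom by atom, `O=[C:5]1[CH2:6][C@@:2](C2CC2)(C(F)(F)F)[O:3]1`. Its ring has four members, and you walk round it from C5 to C6, to C2, to O3 and back to C5. C5 carries a carbonyl oxygen outside the ring and is tied to the ring oxygen O3, so the ring is a lactone. C6 is a methylene group. C2 is the stereocentre, with the cyclopropyl ring and the trifluoromethyl group on it besides its ring bonds to C6 and O3.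

What remains when you cut the two ring bonds? Two pairs of atoms: C5 with C6, and C2 with O3. Each atom of a pair has lost a bond, so C6-C5 rises to a double bond, and C2-O3 rises to a double bond.

What do you get on the right? One product is `[CH2:6]=[C:5]=O`, ketene, where C5 has double bonds to its carbonyl oxygen and to C6. The other is `[O:3]=[C:2](C1CC1)C(F)(F)F`, a ketone, and its carbonyl oxygen is O3, the former ring oxygen. C2 is now the carbonyl carbon, with the cyclopropyl ring and the trifluoromethyl group still on it, and the stereocentre is gone. No bond inside the cyclopropyl ring or the trifluoromethyl group changes. The two hydrogens on C6 stay there too.

How high is the barrier to this cleavage? Each number in a solvent rests on single points at the gas-phase geometries, in electronic energy at B3LYP-D3(BJ)/def2-SVP, and is set against the gas phase; the barrier is counted from the minimum at the reactant end of the path; up to 0.5 kcal/mol counts as about the same. For the ring cleavage the calculation finds a barrier of 52.4 kcal/mol in the gas phase. Acetonitrile raises the barrier by 1.1 kcal/mol in the conductor-like model and raises it by 1.7 kcal/mol in SMD. Toluene raises the barrier by 0.6 kcal/mol in the conductor-like model and raises it by 0.9 kcal/mol in SMD. Between the two solvents in the conductor-like model the barrier differs by 0.5 kcal/mol, which counts as about the same. By charge is meant the IAO charge. The labelled atoms are C2, O3, C5 and C6, the four ring atoms of the reactant as drawn: C6-C2 and O3-C5 break, and C6-C5 and C2-O3 rise to double bonds. The labelled atoms bear 0.34 e more charge, whatever its sign, at the transition state than at the reactant end of the path. In every 100 steps computed alike whose labelled atoms bear over 0.10 e more charge, signs aside, at the transition state, acetonitrile in the conductor-like model lowers the barrier in 71, raises it in 9 and leaves it about the same in 20: this step belongs to the 9 with the higher barrier; in SMD acetonitrile raises this step's barrier.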